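In `COC(=O)C[N+:8](=[CH2:1])[O-:6]` the nitrogen N8 carries the oxygen O6, the methylene end C1 and a chain that ends in the methyl ester group; in `C[Se][CH:9]=[CH2:5]` the methylseleno group sits on C9, and C5 is the bare methylene end of the alkene. The reaction as drawn is `COC(=O)C[N+:8](=[CH2:1])[O-:6].C[Se][CH:9]=[CH2:5]>>COC(=O)C[N:8]1[CH2:1][CH2:5][C@H:9]([Se]C)[O:6]1`. As drawn, from left to right, this step is a 1,3-dipolar cycloaddition of a nitrone to an alkene. Two bonds form, C1-C5 and O6-C9, while C1-N8 and C5-C9 each drop to a single bond. The product ring has five atoms: N8, C1, C5, C9 and O6. The transition state considered is the exo one, with methylseleno as reference group, and its reacting atoms form a ring of five atoms.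

The forecaster reasoned from a generic nitrone adding to a monosubstituted alkene that bears a heteroatom. The ester chain and the polarizable selenium should lower that generic barrier somewhat. For the reaction energy, the forecaster reasoned that two pi bonds would give way to two sigma bonds and a new five-membered ring. That exchange should be exothermic, and the reorganisation of the nitrone should temper it.

The setting, unless another is named: electronic energy, ωB97M-V/def2-TZVP//B3LYP-D3(BJ)/def2-SVP, the gas phase, with a barrier measured from the separated molecules. The calculation finds a 9.7 kcal/mol barrier above the separated molecules, in electronic energy at ωB97M-V/def2-TZVP//B3LYP-D3(BJ)/def2-SVP in the gas phase. On the height of this saddle point, the blind forecast of 14.0 kcal/mol for the barrier in electronic energy above the separated molecules at ωB97M-V/def2-TZVP//B3LYP-D3(BJ)/def2-SVP in the gas phase came out 4.3 kcal/mol too high.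

Move the zero to the reactant end of the path, and the same saddle point carries a 14.3 kcal/mol barrier above the complex of the two partners, in electronic energy at ωB97M-V/def2-TZVP//B3LYP-D3(BJ)/def2-SVP in the gas phase. Counted from the complex of the two partners the barrier in electronic energy at B3LYP-D3(BJ)/def2-SVP in the gas phase is 8.3 kcal/mol higher than counted from the separated molecules. One caution: in a basis of this size each partner borrows the other's basis functions once the two are close, which lowers the complex and the transition state by a few kcal/mol against the separated molecules (basis-set superposition).

The level of theory is the next thing to vary. Keeping the structures of the saddle point and of the minima on both sides as B3LYP-D3(BJ)/def2-SVP gave them, the barrier in electronic energy above the separated molecules in the gas phase is 3.2 kcal/mol at B3LYP-D3(BJ)/def2-SVP, 2.0 kcal/mol at B3LYP-D3(BJ)/6-31G(d), 8.2 kcal/mol at B3LYP-D3(BJ)/def2-TZVP, 6.8 kcal/mol at ωB97X-D/def2-SVP and 9.7 kcal/mol at ωB97M-V/def2-TZVP. Taken one change at a time, in electronic energy in the gas phase, the change from B3LYP-D3(BJ)/def2-SVP to B3LYP-D3(BJ)/6-31G(d)//B3LYP-D3(BJ)/def2-SVP lowers the barrier, counted from the separated molecules, by 1.2 kcal/mol. For the larger basis, in electronic energy in the gas phase, the change from B3LYP-D3(BJ)/def2-SVP to B3LYP-D3(BJ)/def2-TZVP//B3LYP-D3(BJ)/def2-SVP raises the barrier, counted from the separated molecules, by 5.0 kcal/mol. For the other functional, in electronic energy in the gas phase, the change from B3LYP-D3(BJ)/def2-SVP to ωB97X-D/def2-SVP//B3LYP-D3(BJ)/def2-SVP raises the barrier, counted from the separated molecules, by 3.6 kcal/mol.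

Continuum media come last. For one solvent, at B3LYP-D3(BJ)/def2-SVP, in electronic energy, a conductor-like polarizable continuum model of toluene in place of the gas phase raises the barrier, counted from the separated molecules, by 2.1 kcal/mol, and at B3LYP-D3(BJ)/def2-SVP, in electronic energy, the SMD (solvation model based on density) continuum model of toluene in place of the gas phase raises the barrier, counted from the separated molecules, by 1.8 kcal/mol. For the other, at B3LYP-D3(BJ)/def2-SVP, in electronic energy, a conductor-like polarizable continuum model of acetonitrile in place of the gas phase raises the barrier, counted from the separated molecules, by 3.9 kcal/mol, and at B3LYP-D3(BJ)/def2-SVP, in electronic energy, the SMD (solvation model based on density) continuum model of acetonitrile in place of the gas phase raises the barrier, counted from the separated molecules, by 3.3 kcal/mol.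

The step then ends in its product. The step has a -33.4 kcal/mol reaction energy between the minima at the two ends of the path, in electronic energy at ωB97M-V/def2-TZVP//B3LYP-D3(BJ)/def2-SVP in the gas phase. The path also shows a -27.7 kcal/mol reaction energy between the minima at the two ends of the path, in electronic energy at B3LYP-D3(BJ)/def2-SVP in the gas phase. The step carries a -38.0 kcal/mol reaction energy between the separate, relaxed molecules of the two sides, in electronic energy at ωB97M-V/def2-TZVP//B3LYP-D3(BJ)/def2-SVP in the gas phase. The blind forecast of -27.0 kcal/mol for the reaction energy in electronic energy between the separate, relaxed molecules of the two sides at ωB97M-V/def2-TZVP//B3LYP-D3(BJ)/def2-SVP in the gas phase came out 11.0 kcal/mol too high.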